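`CO/[CH:9]=[CH:5]/[O:7][CH2:4]/[CH:1]=[CH:2]/C>>CO[C@@H:9]([C@@H:2](C)[CH:1]=[CH2:4])[CH:5]=[O:7]`

`C/[CH:2]=[CH:1]/[CH2:4][O:7]/[CH:5]=[CH:9]/C#N>>C[C@@H:2]([CH:1]=[CH2:4])[C@H:9](C#N)[CH:5]=[O:7]`

Read from left to right, both reactions drawn here are of one class: each is a Claisen-type [3,3]-sigmatropic rearrangement of an allyl vinyl or allyl aryl ether, sulfide or amine.

The methoxy member and the cyano member share one skeleton, an allyl vinyl ether in which O7 links the methylene carbon C4 to the vinyl carbon C5. On the allyl side, a double bond joins C1 and C2, and C2 carries a methyl group. On the vinyl side, a double bond joins C5 and C9. In both reactions, C9-C2 forms and O7-C4 breaks. In the same step, C5-O7 and C4-C1 each rise to a double bond, while C9-C5 and C1-C2 each drop to a single bond. The one group that changes stands directly on C9, an atom of the new bond: a methoxy group in the methoxy member, a cyano group in the cyano member. Each product is an open-chain aldehyde with C5 and O7 as its carbonyl group, and C2 now bears a vinyl group made up of C1 and C4.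

The kind of energy and the medium stay the same throughout: electronic energy, in the gas phase; two barriers that lie 1.0 kcal/mol or less apart count as too close to call; either member's barrier starts from the reactant at its lowest located minimum; both levels use one set of geometries, optimised at B3LYP-D3(BJ)/def2-SVP. Each member's transition state is a boat; the chair paths are not compared here.

At B3LYP-D3(BJ)/def2-SVP one finds a barrier of 25.2 kcal/mol for the methoxy member and of 28.0 kcal/mol for the cyano member: the two lie 2.8 kcal/mol apart, and the methoxy member has the lower barrier.

At ωB97M-V/def2-TZVP the barrier is 33.2 kcal/mol for the methoxy member and 34.7 kcal/mol for the cyano member; the gap is 1.5 kcal/mol, and the lower barrier is the methoxy member's.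

Going from B3LYP-D3(BJ)/def2-SVP to ωB97M-V/def2-TZVP, the barrier of the methoxy member moves by +8.0 kcal/mol, that of the cyano member by +6.7 kcal/mol: the gap (the cyano member's barrier less the methoxy member's) goes from +2.8 kcal/mol to +1.5 kcal/mol and so moves by 1.3 kcal/mol.

Among 1,459 counted pairs that 1,490 reactions of the class form, the sizes of the moves have these medians: 6.2 kcal/mol for a barrier, 0.5 kcal/mol for a gap; for eight of ten gaps the move is 1.1 kcal/mol or less; where the gap is called at B3LYP-D3(BJ)/def2-SVP, in 841 pairs, the order holds at ωB97M-V/def2-TZVP in 701, turns in 2 and is too close to call in 138; the count takes in this pair too.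

Should a further pair of this class come up, the gap at B3LYP-D3(BJ)/def2-SVP carries over to ωB97M-V/def2-TZVP as it is, within 1.1 kcal/mol in eight cases of ten; the barriers themselves move at least twice as far: 6.2 kcal/mol in the median against 0.5 kcal/mol; none of these numbers says how accurate either level is.

With 1.3 kcal/mol, the move of this pair's gap lies beyond the allowance of 1.1 kcal/mol; the order of the two holds, with the methoxy member the lower at B3LYP-D3(BJ)/def2-SVP as at ωB97M-V/def2-TZVP.

How often such an estimate holds was counted on some computed cases of the class; for further cases it may hold less often.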